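The forecaster could see two drawn structures, the list of bonds that change, and the name of the method; no energy, no optimised geometry and no bond order was available to it. The reactant is `[H]/N=C(\C)[CH:3](O)[C-:6]=[NH2+:2]`. In that drawing C6 carries a formal negative charge and is doubly bonded to N2, which carries the formal positive charge and two hydrogens. The neighbouring carbon C3 bears the hydrogen H3, a hydroxyl group and the carbon of an imine, which in turn bears a methyl group. The product is `[H]/N=C(C)/[C:3](O)=[CH:6]/[NH2:2]`, drawn without formal charges. Reading one drawing against the other, C3-H3 breaks and C6-H3 forms. In the drawings C3-C6 rises to a double bond and N2-C6 drops to a single bond. The hydrogen moves between two carbons that are bonded to each other, so the reacting atoms C3, H3 and C6 form a ring of three atoms at the saddle point.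

From these drawings alone the forecaster reasoned toward a barrier. It reasoned that the charge-separated drawing is another way of writing an amino-substituted carbene, and that C6 should therefore be able to accept the migrating hydrogen from the adjacent carbon. The forecaster expected the collapse of a charge-separated gas-phase species into a neutral conjugated molecule to release much energy. The hydroxyl group on C3 was expected to help the hydrogen depart. The amino group on C6 was expected to work against the shift by making the receiving carbon less eager. The forecaster concluded that the pull toward the product should outweigh this second effect, and that the barrier should therefore stay on the low side.

The same argument was carried over to the geometry. The forecaster reasoned that a step releasing so much energy should have an early transition state. It expected the bond from C3 to the hydrogen to be stretched only somewhat there, and it expected the bond to C6 to remain the longer of the two. The hydrogen would then be shared between the two carbons but would stay closer to its origin.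

The geometry of the saddle point is taken up bond by bond. At the start, the optimised structure has a C3-H3 distance of 1.11 Å at the reactant end of the path, and the same bond then shows a C3-H3 distance of 1.33 Å at the transition state. On this departing contact, the forecast of 1.30 Å for C3-H3 is 0.03 Å shorter than the calculated value and counts as a hit. The other side of the three-membered arrangement is the contact of the hydrogen with the receiving carbon, for which the calculation finds a C6-H3 distance of 1.36 Å; the path ends with a C6-H3 distance of 1.09 Å at the product end of the path. The blind forecast of 1.40 Å for C6-H3 at the transition state is 0.04 Å longer than the calculated value and counts as a hit.

Distances say where the hydrogen is; an energy is needed for what it costs to bring it there. As a convention for what follows, the level is ωB97M-V/def2-TZVP//B3LYP-D3(BJ)/def2-SVP in the gas phase and the energies are given in electronic energy, unless something else is named; a barrier is counted from the minimum at the reactant end of the path. The hydrogen shift comes with a reaction energy of -32.2 kcal/mol in electronic energy between the minima at the two ends of the path at ωB97M-V/def2-TZVP//B3LYP-D3(BJ)/def2-SVP in the gas phase. The climb to the saddle point comes out as a 28.9 kcal/mol barrier in electronic energy above the minimum at the reactant end of the path at ωB97M-V/def2-TZVP//B3LYP-D3(BJ)/def2-SVP in the gas phase. Regarding that height, the blind forecast of 15.0 kcal/mol for the barrier in electronic energy above the minimum at the reactant end of the path at ωB97M-V/def2-TZVP//B3LYP-D3(BJ)/def2-SVP in the gas phase lies 13.9 kcal/mol under the calculated value.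

What remains is the place of the saddle point along the change in bonding, a question for bond orders. Here the bond orders are of Wiberg's kind, in the IAO basis and the charges are IAO charges, at B3LYP-D3(BJ)/def2-SVP. The two bonds to the hydrogen appear as C3-H3 with a bond order of 0.45 at the transition state and C6-H3 with a bond order of 0.41. The two skeletal bonds at C6 appear as C3-C6 with a bond order of 1.35 and N2-C6 with a bond order of 1.32. Expressed as progress, C3-H3 has covered 51% of the way to its product bond order, and C6-H3 has covered 43% of the way to its product bond order. On average the two forming and breaking bonds stand at 47% of their change in bond order. The calculation also assigns a synchronicity of 0.92 at the transition state, and the path runs in one stage. As to where the saddle point lies between the two ends, the blind forecast that the transition state would be early does not hold: this is a central transition state.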